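Here is the step as drawn, and I want you to begin with what sits on the reacting atoms: `C/[N:5]=[C:6](\c1ccc(-c2ccc(F)cc2)cc1)[N:7]=[N+:4]=[N-:8]>>C[n:5]1[c:6](-c2ccc(-c3ccc(F)cc3)cc2)[n:7][n:4][n:8]1`. What do you see on the left? N5 carries a methyl group and is double-bonded to C6. C6 carries two further groups: a biphenyl unit with a fluorine on its outer ring, and the azide chain, attached through N7. Follow that chain along: N7, then N4 with its formal positive charge, then N8 with its formal negative charge. Now look at the right side. The same atoms stand in a five-membered ring, with the methyl group on N5 and the biphenyl unit on C6. Which new bond does that take? N5-N8 forms, and that closes the ring. The step drawn here, read from left to right, is an azide-tetrazole ring closure.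

The saddle point and the minima on both sides were optimised at B3LYP-D3(BJ)/def2-SVP, and every other level you meet today is a single point on those structures. Two questions are open. How high is the barrier, and how far does that number differ from level to level? What follows is electronic energy at B3LYP-D3(BJ)/def2-SVP in the gas phase wherever nothing else is named, with each barrier counted from the reactant at its lowest located minimum. The step has a 13.0 kcal/mol barrier in electronic energy above the reactant at its lowest located minimum at B3LYP-D3(BJ)/def2-SVP in the gas phase. Its two sides are separated by a reaction energy in electronic energy between the separate, relaxed molecules of the two sides at B3LYP-D3(BJ)/def2-SVP in the gas phase that comes to -18.1 kcal/mol.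

Now keep the functional and change the basis set. What do you get? This single point has a 13.7 kcal/mol barrier in electronic energy above the reactant at its lowest located minimum at B3LYP-D3(BJ)/def2-TZVP//B3LYP-D3(BJ)/def2-SVP in the gas phase. Beside it stands a reaction energy in electronic energy between the separate, relaxed molecules of the two sides at B3LYP-D3(BJ)/def2-TZVP//B3LYP-D3(BJ)/def2-SVP in the gas phase that comes to -16.6 kcal/mol. Set against B3LYP-D3(BJ)/def2-SVP, B3LYP-D3(BJ)/def2-TZVP//B3LYP-D3(BJ)/def2-SVP moves the barrier, counted from the reactant at its lowest located minimum, by 0.7 kcal/mol, which counts as about the same, both in electronic energy in the gas phase.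

Next take M06-2X/6-31G(d), a different functional and a different basis set. Here you have a 14.6 kcal/mol barrier in electronic energy above the reactant at its lowest located minimum at M06-2X/6-31G(d)//B3LYP-D3(BJ)/def2-SVP in the gas phase. For the two sides you have a reaction energy in electronic energy between the separate, relaxed molecules of the two sides at M06-2X/6-31G(d)//B3LYP-D3(BJ)/def2-SVP in the gas phase that comes to -24.6 kcal/mol. Set against B3LYP-D3(BJ)/def2-SVP, M06-2X/6-31G(d)//B3LYP-D3(BJ)/def2-SVP raises the barrier, counted from the reactant at its lowest located minimum, by 1.6 kcal/mol, both in electronic energy in the gas phase.

What about the two remaining levels? Start with ωB97X-D/def2-SVP, which gives a 14.3 kcal/mol barrier in electronic energy above the reactant at its lowest located minimum at ωB97X-D/def2-SVP//B3LYP-D3(BJ)/def2-SVP in the gas phase. The two sides come with a reaction energy in electronic energy between the separate, relaxed molecules of the two sides at ωB97X-D/def2-SVP//B3LYP-D3(BJ)/def2-SVP in the gas phase that comes to -23.3 kcal/mol. Set against B3LYP-D3(BJ)/def2-SVP, ωB97X-D/def2-SVP//B3LYP-D3(BJ)/def2-SVP raises the barrier, counted from the reactant at its lowest located minimum, by 1.3 kcal/mol, both in electronic energy in the gas phase.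

Last comes ωB97M-V/def2-TZVP, and you can read off a 13.8 kcal/mol barrier in electronic energy above the reactant at its lowest located minimum at ωB97M-V/def2-TZVP//B3LYP-D3(BJ)/def2-SVP in the gas phase. Its entry for the two sides is a reaction energy in electronic energy between the separate, relaxed molecules of the two sides at ωB97M-V/def2-TZVP//B3LYP-D3(BJ)/def2-SVP in the gas phase that comes to -23.3 kcal/mol. Set against B3LYP-D3(BJ)/def2-SVP, ωB97M-V/def2-TZVP//B3LYP-D3(BJ)/def2-SVP moves the barrier, counted from the reactant at its lowest located minimum, by 0.8 kcal/mol, which counts as about the same, both in electronic energy in the gas phase.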